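The bonds to make in `c1ccc(O[C:4]([CH:2]=[C:8]=[O:6])=[O:5])cc1.C[C:1]#[CH:7]>>C[c:1]1[o:5][c:4](Oc2ccccc2)[cH:2][c:8](=[O:6])[cH:7]1` are O5-C1 and C8-C7. The step drawn here, read from left to right, is a [4+2] cycloaddition of an alpha-oxoketene with an alkyne to a 4H-pyran-4-one.

The left side has two molecules. One is a phenyl ester with a ketene group on its carbonyl carbon: C4 carries the carbonyl oxygen O5 and a phenoxy group, and it is bonded to C2. That carbon bears one hydrogen and is double-bonded to the ketene carbon C8, which is double-bonded in turn to O6. The other molecule is propyne: C1 bears the methyl group, C7 bears a hydrogen, and the two share a triple bond. The right side has one molecule, made up of all the atoms of both. Its ring has six members, five carbons and one oxygen.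

Making O5-C1 puts the ester's carbonyl oxygen onto the methyl-bearing alkyne carbon, and making C8-C7 puts the ketene carbon onto the hydrogen-bearing alkyne carbon. No bond is lost outright; the drawing reshuffles the multiple bonds. O5-C4 drops to a single bond, and C2-C8 drops to a single bond. C4-C2 rises to a double bond. C1-C7 is drawn triple on the left and double on the right. In the ring, O5 has the phenoxy-bearing C4 on one side and the methyl-bearing C1 on the other, and the carbonyl carbon C8 is bonded to C2 and C7, each with its hydrogen.

One set of geometries, optimised at B3LYP-D3(BJ)/def2-SVP, serves both levels; by reaction energy is meant the difference between the separate, relaxed molecules of the two sides; the energies are electronic, in the gas phase. This step's reaction energy reads -44.4 kcal/mol at B3LYP/def2-SVP and -50.6 kcal/mol at B3LYP-D3(BJ)/def2-SVP: a shift of -6.2 kcal/mol. Over 277 counted steps of this class, the median shift is -6.0 kcal/mol, with eight of ten between -7.2 kcal/mol and -4.8 kcal/mol; this step, one of those counted, lies inside that span. For a further step of this class, take 6.0 kcal/mol off its reaction energy at B3LYP/def2-SVP to estimate the one at B3LYP-D3(BJ)/def2-SVP, allowing 1.2 kcal/mol, that span's farthest reach from its median; it is the shift's spread that the margin measures: how near either level comes to the true value is another matter. On this step: -44.4 kcal/mol less 6.0 kcal/mol gives -50.4 kcal/mol; at B3LYP-D3(BJ)/def2-SVP the calculation gives -50.6 kcal/mol; the difference, 0.2 kcal/mol, is inside the margin.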